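The forecaster thought at once of a formyl group sliding from one end of a three-carbon allyl unit to the other. The structures as drawn say as much. The reactant is `[H]/N=C\[C:7](C)([CH:6]=O)[CH:9]=[CH2:8]`, where C7 carries four carbon neighbours: a methyl group, the imine carbon, the vinyl carbon C9 and the formyl carbon C6. The product is `[H]/N=C\[C:7](C)=[CH:9]\[CH2:8][CH:6]=O`, where C6 has moved to the former vinyl terminus C8.

In the drawn structures C7-C6 breaks. C8-C6 forms. C7-C9 rises to a double bond, and C8-C9 drops to a single bond. The reacting atoms C6, C7, C9 and C8 make up a ring of four atoms at the saddle point.

The forecaster reasoned that a shift of this kind is thermally difficult, since the migrating carbon would have to bridge both ends of the allyl unit at once. It reasoned that the old bond would need a long stretch before the new contact could pay anything back, so the barrier should be high. The forecaster thought that the carbonyl of the formyl group could steady whatever character builds on C6 while it bridges. The imine and methyl groups on C7 were thought to steady the allyl fragment left behind. For the geometry, the forecaster expected the breaking bond to be stretched and the forming bond to be longer still. It reasoned that a step running toward a more stable product would pull the saddle point somewhat toward the reactant. The forecaster pictured C6 bound about equally weakly to both ends, and it judged on that ground that the transition state would be central.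

Now to what the optimised structures have. The old bond starts out ordinary, and the minimum has C7-C6 at 1.53 Å at the reactant end of the path. At the top of the path the formyl carbon hangs between its two partners, with C7-C6 at 2.13 Å at the transition state. On this breaking bond, the forecast of 2.15 Å for C7-C6 came out 0.02 Å too long, which counts as a hit. The other contact of C6 is found as C8-C6 at 2.12 Å. The forecast of 2.30 Å for C8-C6 came out 0.18 Å too long. Once the shift is complete the new bond settles, with C8-C6 at 1.51 Å at the product end of the path.

Lengths say where the atoms are; how much bonding is left is a separate question. A note on terms is due here: the charges are IAO charges and the bond orders are of Wiberg's kind, in the IAO basis, at B3LYP-D3(BJ)/def2-SVP. The migrating carbon keeps a bond order of 0.30 for C7-C6 at the transition state and has a bond order of 0.34 for C8-C6. The allyl backbone shows a bond order of 1.19 for C7-C9 and a bond order of 1.29 for C8-C9. Counted as progress, C7-C6 has made 70% of its change in bond order, and C8-C6 has made 33% of its change in bond order. The calculation also reports a synchronicity of 0.64 at the transition state. Along the whole route the path has a single stage, and along the path C7-C6 changes before C8-C6. In the round, on average the two forming and breaking bonds stand at 51% of their change in bond order at the transition state. As for where the saddle point lies, the blind forecast that the transition state would be central holds: this is a central transition state.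

What remains is the energy. The convention is this: barriers are counted from the minimum at the reactant end of the path; unless something else is named they are given in electronic energy, in the gas phase, at ωB97M-V/def2-TZVP//B3LYP-D3(BJ)/def2-SVP. Between the two ends the calculation finds a reaction energy in electronic energy between the minima at the two ends of the path at ωB97M-V/def2-TZVP//B3LYP-D3(BJ)/def2-SVP in the gas phase that comes to -4.4 kcal/mol. The climb was evaluated with three functionals on one geometry. The method used for the geometry itself yields a barrier of 45.1 kcal/mol in electronic energy above the minimum at the reactant end of the path at B3LYP-D3(BJ)/def2-SVP in the gas phase. A second functional returns a barrier of 46.7 kcal/mol in electronic energy above the minimum at the reactant end of the path at M06-2X/def2-TZVP//B3LYP-D3(BJ)/def2-SVP in the gas phase. The third comes out with a barrier of 49.7 kcal/mol in electronic energy above the minimum at the reactant end of the path at ωB97M-V/def2-TZVP//B3LYP-D3(BJ)/def2-SVP in the gas phase. Set against that value, the blind forecast of 45.0 kcal/mol for the barrier in electronic energy above the minimum at the reactant end of the path at ωB97M-V/def2-TZVP//B3LYP-D3(BJ)/def2-SVP in the gas phase came out 4.7 kcal/mol too low.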